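On the board we have `[CH:9]#[N+:8][CH2-:5].CCC[C:3]1=[CH:2]CCC1>>CCC[C@:3]12CCC[C@H:2]1[CH:9]=[N:8][CH2:5]2`, and the bonds to make are C9-C2 and C5-C3. Nothing has to be broken outright, while C2-C3 drops to a single bond and N8-C9 to a double bond. The step drawn here, read from left to right, is a 1,3-dipolar cycloaddition of a nitrile ylide to an alkene.

Let us read the drawing slowly. C5 is the methylene end of the left-hand molecule, C9 carries a single hydrogen at the other end, and N8 stands between them. In the right-hand molecule, C3 is the ring carbon with the propyl chain, and C2 is its ring neighbour with one hydrogen. C5 bonds to C3, and C9 bonds to C2. The product has two five-membered rings sharing C2-C3, C3 now bears four carbons, and a carbon-nitrogen double bond remains in the new ring.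

We locate the saddle point and the minima on both sides at B3LYP-D3(BJ)/def2-SVP, and every other level on our board is a single point on those geometries. How high is the barrier of this step? What does each level give for it, and how far apart do the numbers lie?

We fix the convention before any number: the setting, unless another is named: electronic energy, B3LYP-D3(BJ)/def2-SVP, the gas phase, with a barrier measured from the separated molecules. For our step the calculation gives a 7.5 kcal/mol barrier above the separated molecules, in electronic energy at B3LYP-D3(BJ)/def2-SVP in the gas phase. We take the names in order now, swapping the basis set and then changing the whole level. The second entry on the board is a 6.1 kcal/mol barrier above the separated molecules, in electronic energy at B3LYP-D3(BJ)/6-31G(d)//B3LYP-D3(BJ)/def2-SVP in the gas phase. Our third entry is a 9.1 kcal/mol barrier above the separated molecules, in electronic energy at M06-2X/6-311+G(d,p)//B3LYP-D3(BJ)/def2-SVP in the gas phase.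

Now the product end of the path: what separates the two sides? We begin the new column with a reaction energy that comes to -68.8 kcal/mol between the separate, relaxed molecules of the two sides, in electronic energy at B3LYP-D3(BJ)/def2-SVP in the gas phase. Beneath it we write a reaction energy that comes to -72.1 kcal/mol between the separate, relaxed molecules of the two sides, in electronic energy at B3LYP-D3(BJ)/6-31G(d)//B3LYP-D3(BJ)/def2-SVP in the gas phase. The column closes with a reaction energy that comes to -74.8 kcal/mol between the separate, relaxed molecules of the two sides, in electronic energy at M06-2X/6-311+G(d,p)//B3LYP-D3(BJ)/def2-SVP in the gas phase.

Let us return to the barriers and set each single point against the level of the geometry. Taking the second entry, set against B3LYP-D3(BJ)/def2-SVP, B3LYP-D3(BJ)/6-31G(d)//B3LYP-D3(BJ)/def2-SVP lowers the barrier, counted from the separated molecules, by 1.4 kcal/mol; both barriers are in electronic energy in the gas phase. And for the third entry on the board, set against B3LYP-D3(BJ)/def2-SVP, M06-2X/6-311+G(d,p)//B3LYP-D3(BJ)/def2-SVP raises the barrier, counted from the separated molecules, by 1.6 kcal/mol; both barriers are in electronic energy in the gas phase.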